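The reactant `[CH2:4]=[C:1](O)[C:8](C)=[C:2](N)N` is an open chain of four reacting carbons. C4 is an unsubstituted methylene end, doubly bonded to C1, which carries a hydroxyl group. C1 is joined by a single bond to C8, which bears a methyl group, and C8 is doubly bonded to C2, which carries two amino groups. In the product `C[C@:8]12[CH2:4][C:1]1(O)[C:2]2(N)N` the same four carbons make up two fused three-membered rings that share the link between C1 and C8. Two new bonds are needed for this: C2-C1 forms and C8-C4 forms. C2-C8 drops to a single bond, and C1-C4 drops to a single bond. The labelled equation is `C[C:8]([C:1](O)=[CH2:4])=[C:2](N)N>>C[C@:8]12[CH2:4][C:1]1(O)[C:2]2(N)N`, and the reacting atoms form a ring of four at the transition state.

What would one expect from the drawing alone? The forecaster reasoned that closing two small fused rings at once should be costly and that the barrier should exceed that of an ordinary pericyclic cycloaddition. It reasoned that the two amino groups on C2 could support positive charge there, and that this support should bring the barrier down somewhat. On timing, the forecaster thought that the unsubstituted methylene C4 would make the most natural first contact with C8. The closure at the doubly aminated C2 was expected to come afterwards, through a charge-separated region that would then collapse. The forecaster therefore pictured a path in two stages over a single transition state. Because so much of the cost would have to be paid before the maximum, the forecaster expected a late transition state.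

To follow the path, two conventions are needed. For the energies, the level is B3LYP-D3(BJ)/def2-SVP in the gas phase and the energies are given in electronic energy, unless something else is named; a barrier is counted from the minimum at the reactant end of the path. For the bonds, bond orders are Wiberg bond orders in the IAO basis.

The place to look at the reactant end is the pair of distances that must close. The calculation gives that at 1% of the stretch of the path in which the bonds change the electronic energy at B3LYP-D3(BJ)/def2-SVP in the gas phase is 36.2 kcal/mol above the minimum at the reactant end of the path, with C2-C1 at 2.24 Å (bond order 0.06), C8-C4 at 2.46 Å (0.07).

The next thing to look at is the top of the profile, with the same two contacts. According to the calculation, at 62% of that stretch the energy is 83.2 kcal/mol, with C2-C1 at 1.69 Å (bond order 0.65), C8-C4 at 2.15 Å (0.56). On the position of this point: the blind forecast that the transition state would be late holds: judged by how far the bond changes have come, the transition state is late.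

How high is the climb? The calculation gives a barrier of 83.2 kcal/mol in electronic energy above the minimum at the reactant end of the path at B3LYP-D3(BJ)/def2-SVP in the gas phase. Single-point energies on the same geometries give a barrier of 81.9 kcal/mol in electronic energy above the minimum at the reactant end of the path at ωB97M-V/def2-TZVP//B3LYP-D3(BJ)/def2-SVP in the gas phase. On the height: the blind forecast of 48.0 kcal/mol for the barrier in electronic energy above the minimum at the reactant end of the path at B3LYP-D3(BJ)/def2-SVP in the gas phase came out 35.2 kcal/mol too low.

Do the two new bonds change one after the other? The calculation places their midpoints as follows: C2-C1 is half changed at 52% of the stretch of the path in which the bonds change, and C8-C4 is half changed at 59% of that stretch. On the sequence: the blind forecast that C8-C4 would change before C2-C1 along the path has the numbers leaning against it: they put C2-C1 ahead, though not by enough on every measure for a firm call. On the form of the profile: the forecast that the path would run in two stages does not hold: the path runs in one stage.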